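In `C[CH2:6][NH:4][O:7][N:3]=O` the methylene carbon C6 carries a methyl group and is bonded to N4. N4 bears one hydrogen and is bonded to O7, and O7 in turn is bonded to N3, the nitrogen of a terminal nitroso group. The chain C6, N4, O7, N3 is thus unbroken.

What has to change to reach `CCN=O` and `N=O`? The whole step is `C[CH2:6][NH:4][O:7][N:3]=O>>C[CH2:6][N:3]=O.[O:7]=[NH:4]`. C6-N3 forms. C6-N4 breaks, and O7-N3 breaks. N4-O7 rises to a double bond, drawn single in the reactant and double in the small product. The ethyl group thereby passes from one nitrogen to the other, and N4 leaves with O7 and its hydrogen.

What shape does the saddle point take? C6 and N3 are the two ends of the chain, and at the transition state the reacting atoms C6, N4, O7 and N3 form a ring of four atoms.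

How high is the barrier of such an exchange, and how is it counted? Throughout what comes next, the level is B3LYP-D3(BJ)/def2-SVP in the gas phase and the energies are given in electronic energy, unless something else is named; a barrier is counted from the minimum at the reactant end of the path. On the optimised structures the climb comes out as a barrier in electronic energy above the minimum at the reactant end of the path at B3LYP-D3(BJ)/def2-SVP in the gas phase that comes to 67.3 kcal/mol. Between reactant and product side the calculation finds a reaction energy of 24.8 kcal/mol in electronic energy between the minima at the two ends of the path at B3LYP-D3(BJ)/def2-SVP in the gas phase.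

What remains of this number when the dispersion correction is left away and the basis set kept? As a single-point result, going from B3LYP-D3(BJ)/def2-SVP to B3LYP/def2-SVP//B3LYP-D3(BJ)/def2-SVP, in electronic energy in the gas phase, raises the barrier, counted from the minimum at the reactant end of the path, by 1.2 kcal/mol. The step then has a barrier in electronic energy above the minimum at the reactant end of the path at B3LYP/def2-SVP//B3LYP-D3(BJ)/def2-SVP in the gas phase that comes to 68.5 kcal/mol, along with a reaction energy of 25.0 kcal/mol in electronic energy between the minima at the two ends of the path at B3LYP/def2-SVP//B3LYP-D3(BJ)/def2-SVP in the gas phase.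

What does the next level in the series give? Here going from B3LYP-D3(BJ)/def2-SVP to M06-2X/def2-TZVP//B3LYP-D3(BJ)/def2-SVP, in electronic energy in the gas phase, raises the barrier, counted from the minimum at the reactant end of the path, by 8.5 kcal/mol. The result is a barrier in electronic energy above the minimum at the reactant end of the path at M06-2X/def2-TZVP//B3LYP-D3(BJ)/def2-SVP in the gas phase that comes to 75.8 kcal/mol, and beside it stands a reaction energy of 25.8 kcal/mol in electronic energy between the minima at the two ends of the path at M06-2X/def2-TZVP//B3LYP-D3(BJ)/def2-SVP in the gas phase.

And the remaining level? For it, going from B3LYP-D3(BJ)/def2-SVP to ωB97M-V/def2-TZVP//B3LYP-D3(BJ)/def2-SVP, in electronic energy in the gas phase, raises the barrier, counted from the minimum at the reactant end of the path, by 7.4 kcal/mol. The two ends of the path are separated by a reaction energy of 25.7 kcal/mol in electronic energy between the minima at the two ends of the path at ωB97M-V/def2-TZVP//B3LYP-D3(BJ)/def2-SVP in the gas phase. The saddle point itself comes with a barrier in electronic energy above the minimum at the reactant end of the path at ωB97M-V/def2-TZVP//B3LYP-D3(BJ)/def2-SVP in the gas phase that comes to 74.7 kcal/mol.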